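For the step `O[O:1][CH2:3]O.N=[C:7]=[O:2]>>[H]/N=[C:7](/[O:2][CH2:3]O)[O:1]O`, how high is the barrier, how long are the bonds at C3 at the transition state, and where on the path does that transition state stand?

The forecaster reasoned that the two molecules would react in a single four-center motion. O1 should bond to C7, C3 should leave O1, and O2 should capture C3. The forecaster judged the attack of O1 on the electrophilic C7 to be the easier part. It argued that the hydroxyl group on C3 would donate a lone pair into the orbital emptying on C3 as C3-O1 stretched. That help should leave C3 loosely held between its two oxygens, with both C3-O1 and C3-O2 long and the breaking bond a little shorter than the forming one. The forecaster expected poorly aligned orbitals in the ring to set the size of the barrier above the prereaction complex. Balanced making and breaking at C3 should place the transition state centrally on the path.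

Now the answer from the calculation, beginning with the two molecules: partner A is `N=[C:7]=[O:2]`, which bears O2 and C7, and partner B is `O[CH2:3][O:1]O`, which bears O1 and C3. The drawn structures fix the bookkeeping: O1-C7 forms, C3-O2 forms, C3-O1 breaks, and C7-O2 drops to a single bond.

The optimised saddle point has an O1-C7 distance of 1.61 Å at the transition state, set against an O1-C7 distance of 1.37 Å at the product end of the path. For the bond closing onto O2, the path ends with a C3-O2 distance of 1.44 Å, and the transition state has a C3-O2 distance of 2.47 Å at the transition state. The forecast of 2.05 Å for C3-O2 was 0.42 Å too short. On the side of the breaking bond, the path starts from a C3-O1 distance of 1.42 Å at the reactant end of the path and reaches a C3-O1 distance of 2.35 Å at the transition state. The forecast of 1.95 Å for C3-O1 was 0.40 Å too short.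

For the electronic description, by bond order is meant the Wiberg bond order in the IAO basis, by charge the IAO charge, at B3LYP-D3(BJ)/def2-SVP. How far has each bond come? Taken bond by bond, O1-C7 stands at 60% of its change in bond order at the transition state, C3-O2 stands at 17% of its change in bond order, and C3-O1 stands at 86% of its change in bond order. Breaking at C3 is thus further ahead of making than the forecast of balance between them implied. Here the three forming and breaking bonds have made 54% of their change in bond order on average, and the step has a synchronicity of 0.66 at the transition state. As to the place of the saddle point on the path, the blind forecast that the transition state would be central holds: the saddle point is central. Along the path the bonds change in one stage. Along the path C3-O2 lags behind O1-C7, and along the path C3-O2 lags behind C3-O1.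

What happens to the electrons between the molecules? Partner B has given up 0.32 e of charge at the transition state, and partner A has taken up 0.32 e of charge at the transition state. Atom O2 starts with a charge of -0.36 e on O2 at the reactant end of the path and the saddle point has a charge of -0.50 e on O2 at the transition state. In the frontier orbitals, the gap from the HOMO of partner A to the LUMO of partner B at B3LYP-D3(BJ)/def2-SVP, 8.7 eV, is larger than the gap from the HOMO of partner B to the LUMO of partner A at B3LYP-D3(BJ)/def2-SVP, 7.5 eV.

The remaining question is the cost. On the energy side, unless something else is named, an energy here is an electronic energy at ωB97M-V/def2-TZVP on geometries from B3LYP-D3(BJ)/def2-SVP in the gas phase, and a barrier is counted from the complex of the two partners. The electronic distortion energy of partner B at B3LYP-D3(BJ)/def2-SVP in the gas phase, 58.2 kcal/mol, is larger than that of partner A, 24.2 kcal/mol. The 24.2 kcal/mol of electronic energy to distort partner A, the 58.2 kcal/mol of electronic energy to distort partner B and the electronic interaction energy of -27.0 kcal/mol between them add up to the barrier of 55.4 kcal/mol in electronic energy above the separated molecules at B3LYP-D3(BJ)/def2-SVP in the gas phase. The step itself comes with a reaction energy of 9.4 kcal/mol in electronic energy between the minima at the two ends of the path at ωB97M-V/def2-TZVP//B3LYP-D3(BJ)/def2-SVP in the gas phase. The climb to the saddle point is a 66.6 kcal/mol barrier in electronic energy above the complex of the two partners at ωB97M-V/def2-TZVP//B3LYP-D3(BJ)/def2-SVP in the gas phase. The blind forecast of 40.0 kcal/mol for the barrier in electronic energy above the complex of the two partners at ωB97M-V/def2-TZVP//B3LYP-D3(BJ)/def2-SVP in the gas phase was 26.6 kcal/mol too low.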